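`[CH:3]#[N+:8][NH-:2].CC[C:7](C)=[CH2:5]>>CC[C@:7]1(C)[CH:3]=[N:8][NH:2][CH2:5]1`

`[CH:3]#[N+:8][NH-:2].CS(=O)(=O)[C:7](C)=[CH2:5]>>CS(=O)(=O)[C@@:7]1(C)[CH:3]=[N:8][NH:2][CH2:5]1`

The two reactions drawn here belong to one class: read from left to right, each is a 1,3-dipolar cycloaddition of a nitrile imine to an alkene.

Same in both: the nitrile imine. Its chain runs C3, N8, N2. C3 carries one hydrogen and is triple-bonded to N8, which has the formal plus charge; N2 carries one hydrogen and the formal minus charge. Also the same: the alkene's reacting pair, a methylene end C5 double-bonded to C7, and the methyl group on C7. In the ethyl member and the methylsulfonyl member alike, two bonds form: C3-C7 and N2-C5. C7-C5 drops to a single bond. C3-N8 is drawn triple in the nitrile imine and double in the product. Nothing is drawn as breaking outright. The one change between the members is the second substituent on C7: an ethyl group in the ethyl member, a methylsulfonyl group, attached through sulfur, in the methylsulfonyl member. That group sits directly on a reacting atom, C7, the carbon that takes on the new bond to C3. Products: a neutral five-membered ring in each case, running C7, C3, N8, N2, C5, with the hydrogen kept on N2. C7 is a stereocentre there, carrying methyl and the varied group.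

The zero of both barriers is the separated molecules; the kind of energy and the medium stay the same throughout: electronic energy, in the gas phase; at 1.0 kcal/mol or less a gap counts as too close to call; one set of geometries, from B3LYP-D3(BJ)/def2-SVP, serves both levels. The barriers at M06-2X/def2-TZVP are 13.1 kcal/mol for the ethyl member and 4.6 kcal/mol for the methylsulfonyl member; the gap is 8.5 kcal/mol, and the lower barrier is the methylsulfonyl member's. At ωB97M-V/def2-TZVP the calculation gives 11.6 kcal/mol for the ethyl member and 3.6 kcal/mol for the methylsulfonyl member, a gap of 8.0 kcal/mol with the methylsulfonyl member as the lower. With the change of level the ethyl member's barrier moves by -1.5 kcal/mol and the methylsulfonyl member's by -1.0 kcal/mol; with its sign, as the methylsulfonyl member's barrier less the ethyl member's, the gap reads -8.5 kcal/mol and then -8.0 kcal/mol: a move of 0.5 kcal/mol. Across 115 counted pairs of 134 reactions in this class, a single barrier moves by a median of 1.4 kcal/mol, the gap of a pair by a median of 0.2 kcal/mol, signs left aside; eight of ten gaps keep within 0.4 kcal/mol; counted over the 83 pairs whose gap is called at M06-2X/def2-TZVP: the same order at ωB97M-V/def2-TZVP in 81, the other order in none, too close to call in 2; the count holds this pair too. If a further pair of this class is in question, the gap at M06-2X/def2-TZVP stands for the gap at ωB97M-V/def2-TZVP, give or take 0.4 kcal/mol in eight cases of ten; against a gap's 0.2 kcal/mol, a barrier's own median move is 1.4 kcal/mol: twice as much or more; how true either level is lies outside these numbers. For this pair the gap's move is 0.5 kcal/mol: beyond the 0.4 kcal/mol of eight in ten; and the order stands: the lower barrier is the methylsulfonyl member's at M06-2X/def2-TZVP and at ωB97M-V/def2-TZVP.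

How often such an estimate holds was counted on some computed cases of the class; for further cases it may hold less often.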